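`CO[C:2](/[CH:8]=[N:6]/C)=[CH:9]/[O:7][C:3](C)=O`

On the left-hand side, an acetyl group sits on O7 and a methyl group sits on N6: `CO[C:2](/[CH:8]=[N:6]/C)=[CH:9]/[O:7][C:3](C)=O>>CO/[C:2](=[CH:8]/[N:6](C)[C:3](C)=O)[CH:9]=[O:7]`. As drawn, from left to right, this step is a 1,5-shift of an acyl group from oxygen to nitrogen. The reactant is an enol acetate and an imine in one molecule. C2 carries a methoxy group and is double-bonded to C9, which carries one hydrogen and O7. O7 is the ester oxygen, tied to the acetyl carbon C3, and C3 has its own methyl group and carbonyl oxygen. The third substituent on C2 is C8, which has one hydrogen and is double-bonded to N6, the imine nitrogen. The product is an aldehyde and an amide in one molecule: O7 is now the aldehyde oxygen on C9, and N6 carries its methyl group, the acetyl group and C8. The new bond on the product side is N6-C3, and the bond that is gone is O7-C3. In the same step, C9-O7 rises to a double bond and C2-C9 drops to a single bond. C8-C2 rises to a double bond, and N6-C8 drops to a single bond. All energies are electronic energies in the gas phase; a reaction energy is the difference between the reactant and the product, each at its lowest located minimum; both levels are run on one set of geometries, from B3LYP-D3(BJ)/def2-SVP. This step's reaction energy is -8.3 kcal/mol at B3LYP-D3(BJ)/def2-SVP and -6.3 kcal/mol at B3LYP-D3(BJ)/def2-TZVP: the reaction energy shifts by +2.0 kcal/mol. For this class (156 counted steps), the shift has a median of +1.5 kcal/mol, eight of ten from +0.6 kcal/mol to +2.4 kcal/mol; this step is among those counted and lies inside that span. For a further step in this class, its reaction energy at B3LYP-D3(BJ)/def2-SVP plus 1.5 kcal/mol stands for the one at B3LYP-D3(BJ)/def2-TZVP, usually to within 0.9 kcal/mol, as far as that span reaches from the median; the margin is on the shift between the two levels alone, not on how accurate either level is. Worked on this step, -8.3 kcal/mol plus 1.5 kcal/mol makes -6.8 kcal/mol; the calculation at B3LYP-D3(BJ)/def2-TZVP has -6.3 kcal/mol; the difference, 0.5 kcal/mol, is inside the margin.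

How often such an estimate holds was counted on some computed cases of the class; for further cases it may hold less often.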